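In `C[C:5]#[N+:3][CH2-:7].CN(C)[C:1]#[N:6]>>CN(C)[C:1]1=[N:6][CH2:7][N:3]=[C:5]1C` a methyl group sits on C5, two hydrogens sit on C7, and a dimethylamino group sits on C1; N3 stands between C5 and C7, and N6 is the bare end of the cyano group. As drawn, from left to right, this step is a 1,3-dipolar cycloaddition of a nitrile ylide to a nitrile. On the left, the ylide `[CH2-:7][N+:3]#[C:5]C` has a formal plus charge on N3 and a formal minus charge on C7. Its partner, the nitrile `CN(C)[C:1]#[N:6]`, has C1 joined to the amino nitrogen. On the right, the product `C[C:5]1=[N:3][CH2:7][N:6]=[C:1]1N(C)C` is a neutral five-membered ring of three carbons and two nitrogens. C5-C1 forms as a new carbon-carbon bond, and C7-N6 forms as a new carbon-nitrogen bond. The step breaks no bond outright: C1-N6 is triple on the left and double on the right, and the carbon-nitrogen triple bond at C5 is drawn double in the ring. C7 is the methylene group between N3 and N6. One set of geometries, optimised at B3LYP-D3(BJ)/def2-SVP, serves both levels; by reaction energy is meant the difference between the separate, relaxed molecules of the two sides; all energies are electronic energies in the gas phase. For this step the calculation gives a reaction energy of -68.7 kcal/mol at B3LYP-D3(BJ)/def2-SVP and of -63.1 kcal/mol at B3LYP-D3(BJ)/def2-TZVP; the shift is +5.6 kcal/mol. Among the 39 steps counted for this class, the shift has its median at +6.0 kcal/mol; +5.2 kcal/mol to +6.6 kcal/mol holds eight of ten; this step is among those counted and lies inside that span. For a further step in this class, add 6.0 kcal/mol to the value at B3LYP-D3(BJ)/def2-SVP, and the result estimates that step's reaction energy at B3LYP-D3(BJ)/def2-TZVP, usually to within 0.8 kcal/mol (how far that span reaches from its median); the margin tells how well the one level can stand in for the other in this class, not how accurate either is. Applied to this step, the rule turns -68.7 kcal/mol into -62.7 kcal/mol (plus 6.0 kcal/mol); at B3LYP-D3(BJ)/def2-TZVP the calculation gives -63.1 kcal/mol; the difference, 0.4 kcal/mol, is inside the margin.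

How often such an estimate holds was counted on some computed cases of the class; for further cases it may hold less often.

With the geometries unchanged, a better level, ωB97M-V/def2-TZVP, gives this step a reaction energy of -72.6 kcal/mol.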